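Which bonds change in the step `CC(=O)[N-:7]/[N+:2](C)=[N:5]/C.COC[CH:9]=[CH2:8]>>COC[C@@H:9]1[N:7](C(C)=O)[N:2](C)[N:5](C)[CH2:8]1`, and how high is its barrier?

In `C/[N:5]=[N+:2](\C)[N-:7]C(C)=O`, N7 carries an acetyl group and the formal negative charge, N2 carries a methyl group and the formal positive charge, and N5 carries a methyl group. N7 is singly bonded to N2, and N2 is doubly bonded to N5. In `[CH2:8]=[CH:9]COC`, C9 carries a methoxymethyl group and one hydrogen, and C8 is the methylene end of the C8-C9 double bond.

The step drawn here, read from left to right, is a 1,3-dipolar cycloaddition of an azimine to an alkene.

Two bonds form: N5-C8 joins the methyl-bearing end nitrogen to the methylene end of the alkene, and N7-C9 joins the acetyl-bearing nitrogen to the carbon with the methoxymethyl group. N5-N2 drops to a single bond, and C8-C9 drops to a single bond. The product `COC[C@H:9]1[CH2:8][N:5](C)[N:2](C)[N:7]1C(C)=O` holds a new saturated ring of five atoms, and the formal charges on N7 and N2 are gone. C9 is now a stereocentre.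

The two barriers told here count from the separated molecules; in this class two molecules meet at the saddle point; all at B3LYP-D3(BJ)/def2-SVP in the gas phase, the geometries and harmonic frequencies too. The path computed for this step runs through the exo saddle point. The zero-point energy is the vibrational energy left at absolute zero; the saddle point's share less the starting point's is added to the electronic barrier. The electronic barrier of this step, 5.6 kcal/mol, becomes 7.5 kcal/mol with zero-point energy: the correction amounts to +1.9 kcal/mol. 198 of this class's steps give a median correction of +1.6 kcal/mol; their middle four fifths span +1.2 kcal/mol to +2.0 kcal/mol; the step told here lies inside that range. For a further step of the class: its electronic barrier plus 1.6 kcal/mol, margin 0.4 kcal/mol: enough in at least four of five counted steps. Here: 7.2 kcal/mol by the sum, 7.5 kcal/mol by the calculation: 0.3 kcal/mol apart, inside the margin. B3LYP-D3(BJ)/def2-SVP puts this step's electronic barrier too low: on the same geometries ωB97M-V/def2-TZVP gives 13.5 kcal/mol.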